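Two new bonds have to be made in `C/[CH:8]=[S+:1]/[O-:7].CC[C:6]#[C:4]C(=O)OC>>CC[C:6]1=[C:4](C(=O)OC)[C@H:8](C)[S:1][O:7]1`: C8-C4 and O7-C6. C8-S1 drops to a single bond, and C4-C6 is a triple bond on the left and a double bond on the right. In the sulfine, C8 carries a methyl group and a hydrogen, S1 bears the formal positive charge and O7 the formal negative one. In the alkyne, C4 carries the ester group and C6 the ethyl group. C8 therefore joins the carbon with the ester group, O7 joins the carbon with the ethyl group, and a five-membered ring closes through C8, S1, O7, C6 and C4. In the drawn product, C8 is a stereocentre, and the ring double bond lies between C4 and C6.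

The step drawn here, read from left to right, is a 1,3-dipolar cycloaddition of a sulfine (a thiocarbonyl oxide) to an alkyne.

The saddle point and the minima on both sides were optimised at B3LYP-D3(BJ)/def2-SVP, and at the saddle point the reacting atoms form a ring of five atoms. Every other level named below is a single point on those geometries. How high is the barrier at the level of the geometries, and what is the reaction energy? How far do the two numbers differ with another basis set, with another functional, and with both?

For the first two questions a convention is needed: energies are given in electronic energy at B3LYP-D3(BJ)/def2-SVP in the gas phase, unless something else is named, and a barrier is counted from the separated molecules. The calculation gives a barrier of 5.4 kcal/mol in electronic energy above the separated molecules at B3LYP-D3(BJ)/def2-SVP in the gas phase. For the step as a whole it finds a reaction energy of -74.3 kcal/mol in electronic energy between the separate, relaxed molecules of the two sides at B3LYP-D3(BJ)/def2-SVP in the gas phase.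

The basis set comes next, with the functional unchanged. This single point yields a barrier of 13.7 kcal/mol in electronic energy above the separated molecules at B3LYP-D3(BJ)/def2-TZVP//B3LYP-D3(BJ)/def2-SVP in the gas phase. Its counterpart for the whole step is a reaction energy of -53.6 kcal/mol in electronic energy between the separate, relaxed molecules of the two sides at B3LYP-D3(BJ)/def2-TZVP//B3LYP-D3(BJ)/def2-SVP in the gas phase. Going from B3LYP-D3(BJ)/def2-SVP to B3LYP-D3(BJ)/def2-TZVP//B3LYP-D3(BJ)/def2-SVP, in electronic energy in the gas phase, raises the barrier, counted from the separated molecules, by 8.3 kcal/mol.

Two further levels keep the basis set of the geometry optimisation and change the functional. The first of them gives a barrier of 5.0 kcal/mol in electronic energy above the separated molecules at PBE0-D3(BJ)/def2-SVP//B3LYP-D3(BJ)/def2-SVP in the gas phase. Alongside it stands a reaction energy of -81.2 kcal/mol in electronic energy between the separate, relaxed molecules of the two sides at PBE0-D3(BJ)/def2-SVP//B3LYP-D3(BJ)/def2-SVP in the gas phase. Going from B3LYP-D3(BJ)/def2-SVP to PBE0-D3(BJ)/def2-SVP//B3LYP-D3(BJ)/def2-SVP, in electronic energy in the gas phase, moves the barrier, counted from the separated molecules, by 0.4 kcal/mol, which counts as about the same.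

The second of them gives a barrier of 10.5 kcal/mol in electronic energy above the separated molecules at ωB97X-D/def2-SVP//B3LYP-D3(BJ)/def2-SVP in the gas phase. The whole step then has a reaction energy of -78.2 kcal/mol in electronic energy between the separate, relaxed molecules of the two sides at ωB97X-D/def2-SVP//B3LYP-D3(BJ)/def2-SVP in the gas phase. Going from B3LYP-D3(BJ)/def2-SVP to ωB97X-D/def2-SVP//B3LYP-D3(BJ)/def2-SVP, in electronic energy in the gas phase, raises the barrier, counted from the separated molecules, by 5.1 kcal/mol.

The last level changes functional and basis set at once. Here the calculation arrives at a barrier of 16.2 kcal/mol in electronic energy above the separated molecules at M06-2X/def2-TZVP//B3LYP-D3(BJ)/def2-SVP in the gas phase. The whole step comes to a reaction energy of -60.2 kcal/mol in electronic energy between the separate, relaxed molecules of the two sides at M06-2X/def2-TZVP//B3LYP-D3(BJ)/def2-SVP in the gas phase. Going from B3LYP-D3(BJ)/def2-SVP to M06-2X/def2-TZVP//B3LYP-D3(BJ)/def2-SVP, in electronic energy in the gas phase, raises the barrier, counted from the separated molecules, by 10.8 kcal/mol.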